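`C[C:9]1(C)[N:7]=[N:8][C:6](C#N)(C#N)[S:3]1`

Start with the groups: two methyl groups sit on C9, two cyano groups sit on C6, and the step is drawn as `C[C:9]1(C)[N:7]=[N:8][C:6](C#N)(C#N)[S:3]1>>C[C:9](C)=[S+:3][C-:6](C#N)C#N.[N:7]#[N:8]`. The step drawn here, read from left to right, is a loss of dinitrogen from a 2,5-dihydro-1,3,4-thiadiazole to a reactive thiocarbonyl ylide, which goes on to a thiirane in the Barton-Kellogg olefination. What stands on the left? One molecule, `C[C:9]1(C)[N:7]=[N:8][C:6](C#N)(C#N)[S:3]1`, a five-membered ring that runs through C9, N7, N8, C6 and S3, with a double bond between N7 and N8. What stands on the right? Two molecules. The first is `C[C:9](C)=[S+:3][C-:6](C#N)C#N`, an open chain with a formal positive charge on S3 and a formal negative charge on C6. You can now place those charges against the groups from the start: the negative one stands on the carbon with the two cyano groups, and the positive one stands on the sulfur. The second molecule is `[N:7]#[N:8]`, built from N7 and N8 alone. Which bonds are gone? C9-N7 breaks, and N8-C6 breaks, and the ring opens at those two places. Which bonds are new? You will find no pair of atoms joined on the right that stands apart on the left. The other changes lie in bonds already present: C9-S3 rises to a double bond, and N7-N8 rises to a triple bond. In this class one molecule becomes two; for both reaction energies the reactant side's energy is taken off the product side's: a difference between the separate, relaxed molecules of the two sides; energies, geometries and harmonic frequencies alike come from B3LYP-D3(BJ)/def2-SVP, gas phase; free energies are for ideal gases at 298.15 K, each species at 1 atm. The electronic reaction energy of this step, -15.2 kcal/mol, becomes -28.7 kcal/mol in free energy: the correction amounts to -13.5 kcal/mol. By itself the entropy term is -11.5 kcal/mol: each of the two products has translation and rotation of its own, where the one reactant had a single share; the remaining -2.0 kcal/mol of the correction comes from zero-point energy and thermal enthalpy. Taking every class together, over 8,144 computed steps in which one molecule becomes two, none larger than 24 non-hydrogen atoms, the middle one of the corrections is -15.1 kcal/mol; four in five stay between -17.1 kcal/mol and -13.3 kcal/mol; for a similar step of a class not counted here: take 15.1 kcal/mol off its electronic reaction energy; margin 2.0 kcal/mol. The margin is too narrow for some kinds of splitting, though, which take off about 18 kcal/mol. In this class by itself 31 steps are counted: a median correction of -15.2 kcal/mol, with four in five from -16.4 kcal/mol to -14.6 kcal/mol; this step lies over that range. The class's rule gives a further step's reaction energy in free energy as its electronic reaction energy less 15.2 kcal/mol, give or take 1.2 kcal/mol (how far that range reaches from its median); a margin here is on the correction alone, not on the reaction energy's own accuracy. For this step the count of molecules alone leads to -30.3 kcal/mol, the calculation to -28.7 kcal/mol: a gap of 1.6 kcal/mol, inside the count's margin of 2.0 kcal/mol. With the class's median instead, -15.2 kcal/mol less 15.2 kcal/mol makes -30.4 kcal/mol, 1.7 kcal/mol away from the computed -28.7 kcal/mol, outside the class's margin of 1.2 kcal/mol; on this step the rule by the count of molecules is the closer of the two. This step's electronic reaction energy is better taken from ωB97M-V/def2-TZVP, which on the same geometries gives -17.8 kcal/mol.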